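`CC(C)(C)[C:2]1=[C:9](c2cccnc2)[C:7](=[O:8])[C:1](=[O:10])[O:3]1>>CC(C)(C)[C:2]([C:9](c1cccnc1)=[C:7]=[O:8])=[O:3].[C-:1]#[O+:10]`

`CC(C)(C)[C:2]1=[C:9](c2ccco2)[C:7](=[O:8])[C:1](=[O:10])[O:3]1>>CC(C)(C)[C:2]([C:9](c1ccco1)=[C:7]=[O:8])=[O:3].[C-:1]#[O+:10]`

Read from left to right, both reactions drawn here are of one class: each is a loss of carbon monoxide from a furan-2,3-dione to an alpha-oxoketene.

What stays the same in both: a five-membered ring of C1, C7, C9, C2 and O3, with O3 as the one oxygen in the ring. C1 stands between O3 and C7 and carries O10 as a carbonyl oxygen. C7 carries O8 the same way. C2 carries a tert-butyl group, and C2 and C9 share the ring's carbon-carbon double bond.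

The reacting part is also common to both members. Two ring bonds break, O3-C1 and C1-C7, and no new bond forms. In the opened chain, O3-C2 rises to a double bond, C9-C2 drops to a single bond and C7-C9 rises to a double bond; in the departing fragment, C1-O10 rises to a triple bond.

The one change is the group on C9. In the 3-pyridyl member it is a six-membered ring with one nitrogen, attached through a carbon that has one ring carbon between it and the nitrogen. In the 2-furyl member it is a five-membered ring with one oxygen, attached through the carbon next to that oxygen. C9 is an end of neither breaking bond; it is bonded to C7, which is an end of C1-C7.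

C1 departs with O10 as carbon monoxide, one of the two products. The other product is an open chain: a tert-butyl ketone at C2, joined through C9 to the ketene end of C7 and O8, with the changed group still on C9.

The zero of both barriers is the reactant at its lowest located minimum; the barriers are told in electronic energy, in the gas phase; no lower barrier is named where the two lie within 1.0 kcal/mol; both levels are asked on one set of geometries, optimised at B3LYP-D3(BJ)/def2-SVP.

For the 3-pyridyl member the barrier at B3LYP-D3(BJ)/def2-SVP is 34.2 kcal/mol, for the 2-furyl member it is 34.8 kcal/mol: the two lie 0.6 kcal/mol apart, too close to call.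

At ωB97M-V/def2-TZVP the barrier is 33.6 kcal/mol for the 3-pyridyl member and 31.5 kcal/mol for the 2-furyl member: the two lie 2.1 kcal/mol apart, and the 2-furyl member has the lower barrier.

Set against B3LYP-D3(BJ)/def2-SVP, ωB97M-V/def2-TZVP moves the 3-pyridyl member's barrier by -0.6 kcal/mol and the 2-furyl member's by -3.3 kcal/mol; the gap, the 2-furyl member's barrier less the 3-pyridyl member's, goes from +0.6 kcal/mol to -2.1 kcal/mol: a move of 2.7 kcal/mol.

Over 345 counted pairs, made of 238 reactions of this class, the same change of level moves a barrier by 0.7 kcal/mol in the median and a pair's gap by 0.5 kcal/mol, sizes without sign; eight of ten gaps move by 1.9 kcal/mol or less; the order that is called at B3LYP-D3(BJ)/def2-SVP, in 196 pairs, stands at ωB97M-V/def2-TZVP in 171, is turned round in 2 and is too close to call in 23; this pair is among those counted.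

When a further pair of the class is taken up, the gap at ωB97M-V/def2-TZVP is estimated as the gap at B3LYP-D3(BJ)/def2-SVP, plus or minus 1.9 kcal/mol in eight cases of ten; a single barrier moves further, though by less than twice as much: 0.7 kcal/mol in the median against 0.5 kcal/mol; the 1.9 kcal/mol comes from the spread of the gaps' moves and holds nothing of the error of either level.

Worked on this pair: a move of 2.7 kcal/mol, beyond the 1.9 kcal/mol that eight of ten keep; too close to call at B3LYP-D3(BJ)/def2-SVP, the pair's order is called at ωB97M-V/def2-TZVP: the 2-furyl member has the lower barrier.

How often such an estimate holds was counted on some computed cases of the class; for further cases it may hold less often.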